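`C[C:7]([CH:9]=[CH2:5])=[CH2:6].O=[N+]([O-])[C:1]#[C:8]C(F)(F)F`

Both reactions start from the same partner, `O=[N+]([O-])[C:1]#[C:8]C(F)(F)F`, a carbon-carbon triple bond between C1 and C8 with a nitro group on C1 and a trifluoromethyl group on C8. Both also use the same four-carbon chain in the diene, running C5, C9, C7, C6. The methyl member has the diene `C[C:7]([CH:9]=[CH2:5])=[CH2:6]`, and the bromo member has `Br[C:7]([CH:9]=[CH2:5])=[CH2:6]`. The reaction of the methyl member is drawn as `C[C:7]([CH:9]=[CH2:5])=[CH2:6].O=[N+]([O-])[C:1]#[C:8]C(F)(F)F>>C[C:7]1=[CH:9][CH2:5][C:1]([N+](=O)[O-])=[C:8](C(F)(F)F)[CH2:6]1`. The bromo member is drawn in the same way, with bromine in place of the methyl group.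

In each member, two bonds form, C5-C1 and C6-C8. C7-C6 drops to a single bond, C5-C9 drops to a single bond, and C9-C7 rises to a double bond. The product is a six-membered carbon ring in which C1 and C8 remain joined by a double bond. At the transition state, the reacting atoms form a ring of six atoms.

The one change is the group on C7. C7 forms no new bond itself. It is bonded directly to C6, one end of the new C6-C8 bond, and C9 stands between C7 and C5, an end of the new C5-C1 bond. What does this change do to the barrier? What happens to each of the new bonds at the transition state? Where does each reaction end?

Turning to the energies, here the level is ωB97M-V/def2-TZVP//B3LYP-D3(BJ)/def2-SVP in the gas phase, energies are told in electronic energy and a barrier is measured from the separated molecules, save where something else is named. From the methyl member to the bromo member the barrier in electronic energy above the separated molecules at ωB97M-V/def2-TZVP//B3LYP-D3(BJ)/def2-SVP in the gas phase goes up by 1.6 kcal/mol, from 8.0 kcal/mol to 9.6 kcal/mol.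

The group stands beside C6. The bond to ask about now is C6-C8, and then C5-C1 at the other end of the chain. Taking the two new bonds of one saddle point at a time, C5-C1 at the transition state of the methyl member, 2.52 Å, is longer than C6-C8, 2.29 Å, while C6-C8 at the transition state of the bromo member, 2.32 Å, is shorter than C5-C1, 2.48 Å.

For the atoms and bonds of the two structures, bond orders are Wiberg bond orders in the IAO basis and charges are IAO charges, at B3LYP-D3(BJ)/def2-SVP. Set side by side, the two members are about the same in the C6-C8 distance, the charge on C5, the charge on C6, the charge on C1 and the charge on C8, all at the transition state. At the other end of the chain, C5-C1 at the transition state of the bromo member, 2.48 Å, is shorter than that bond at the transition state of the methyl member, 2.52 Å. As for the place of the saddle point on the path, the transition state is early in both members.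

Now the two ends of the path. The reaction energy in electronic energy between the separate, relaxed molecules of the two sides at ωB97M-V/def2-TZVP//B3LYP-D3(BJ)/def2-SVP in the gas phase for the bromo member, -86.1 kcal/mol, is higher than that for the methyl member, -87.3 kcal/mol.

The geometry optimisations supply one further pair of barriers, and there the barrier in electronic energy above the separated molecules at B3LYP-D3(BJ)/def2-SVP in the gas phase for the bromo member, 4.1 kcal/mol, is higher than that for the methyl member, 2.2 kcal/mol.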